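A: Bonds to make and break in `C/[C:6]([N:7]=[N+:9]=[N-:8])=[N:1]\c1ccc(-c2ccco2)cc1>>C[c:6]1[n:7][n:9][n:8][n:1]1-c1ccc(-c2ccco2)cc1`: N1-N8 forms, and nothing breaks outright. N1-C6 and N7-N9 drop to single bonds and C6-N7 rises to a double bond.

B: Read the left side for me. What does N1 carry?

A: N1 is an imine nitrogen, double-bonded to C6 and bearing the aryl group. That group is a benzene ring with a furan ring in the para position. C6 bears a methyl group and the azide chain, which runs from N7 through N9 to N8.

B: And the formal charges?

A: N9 is drawn with the plus charge and N8, the terminal atom, with the minus charge. Every other atom is drawn neutral.

B: How do the two ends of the new bond stand in the drawing?

A: The imine double bond is drawn with the methyl group and the aryl group on the same side, so the azide chain stands opposite the aryl group. N1 and N8 are the two ends of one open chain, so a ring closes when they bond.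

B: What does the right side look like?

A: The product is a five-membered ring of one carbon and four nitrogens. The methyl group stays on C6 and the aryl group stays on N1, which now carries three single bonds: to C6, to N8 and to the aryl group. N9-N8 is drawn double on both sides.

B: What has become of the formal charges?

A: The product as drawn has none. The furan ring and the benzene ring hold no labelled atom and stand as they were drawn.

B: How high is the barrier to this ring closure?

A: No structure was relaxed in a solvent: each number there rests on single points at the gas-phase geometries and is set against the gas phase; energies are electronic, at B3LYP-D3(BJ)/def2-SVP, the barrier counted from the minimum at the reactant end of the path; 0.5 kcal/mol or less counts as about the same. For the ring closure the calculation finds a barrier of 14.0 kcal/mol in the gas phase.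

B: In acetonitrile the conductor-like model lowers the barrier by 0.6 kcal/mol and SMD lowers it by 1.2 kcal/mol.

A: In toluene the conductor-like model lowers the barrier by 0.3 kcal/mol and SMD lowers it by 0.9 kcal/mol: the first counts as about the same as in the gas phase.

B: Between the two solvents in the conductor-like model the barrier differs by 0.3 kcal/mol, which counts as about the same.

A: By charge is meant the IAO charge.

B: The labelled atoms are C6, the carbon bearing the methyl group, N1, the imine nitrogen bearing the aryl group, and N7, N9 and N8 of the azide chain; at them N1-N8 forms, N1-C6 and N7-N9 drop to single bonds and C6-N7 rises to a double bond.

A: Signs aside, the labelled atoms bear 0.26 e less charge at the transition state than at the reactant end of the path. Of every 100 steps computed alike whose labelled atoms bear over 0.10 e less charge, signs aside, at the transition state, acetonitrile in the conductor-like model lowers the barrier in 31, leaves it about the same in 35 and raises it in 34: this step is one of the 31 with the lower barrier; in SMD acetonitrile lowers this step's barrier.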